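The chlorine in `Cl/[CH:1]=[CH:4]/[CH:7]=[CH2:6]` sits on C1, one end of the four-carbon chain C1, C4, C7, C6. The other end, C6, is an unsubstituted methylene. In `FC[CH:3]=[O:9]` the carbonyl carbon C3 is double-bonded to O9 and bears a fluoromethyl group.

Which end of the chain joins which end of the carbonyl group? Two pairings are possible, and each closes a ring of six atoms. On the meta paths C6-C3 and C1-O9 form, as drawn for the endo meta path in `Cl/[CH:1]=[CH:4]/[CH:7]=[CH2:6].FC[CH:3]=[O:9]>>FC[C@@H:3]1[CH2:6][CH:7]=[CH:4][C@H:1](Cl)[O:9]1`. Chlorine and ring oxygen then share C1. On the ortho paths C1-C3 and C6-O9 form, as drawn for the exo ortho path in `Cl/[CH:1]=[CH:4]/[CH:7]=[CH2:6].FC[CH:3]=[O:9]>>FC[C@H:3]1[C@H:1](Cl)[CH:4]=[CH:7][CH2:6][O:9]1`. There C1 keeps its chlorine and stands next to C3, the carbon with the fluoromethyl group. Each pairing comes in an endo and an exo form, which gives four paths from the same two molecules. In the new ring, C7-C4 rises to a double bond, and C1-C4, C6-C7 and C3-O9 drop to single bonds.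

What order of barriers would the structures suggest? The forecaster reasoned that the lone pair on chlorine would feed the diene and make the remote end C6 the most reactive carbon. It reasoned that C6 should then seek the carbonyl carbon C3. The forecaster judged that joining C1 to C3 would be electronically mismatched. It expected that both meta paths would lie below both ortho paths. The forecaster argued that the saturated fluoromethyl group would offer no repayment for being tucked under the diene. It expected that exo would lie below endo within each pairing.

The level is ωB97M-V/def2-TZVP//B3LYP-D3(BJ)/def2-SVP in the gas phase, the energies are given in electronic energy and a barrier is counted from the separated molecules, unless something else is named. The sequence of the four barriers: the blind forecast that the barriers would rise in the order the exo meta path, the endo meta path, the exo ortho path and the endo ortho path does not hold: in rising order of the barrier in electronic energy above the separated molecules at ωB97M-V/def2-TZVP//B3LYP-D3(BJ)/def2-SVP in the gas phase: the endo meta path, 21.2 kcal/mol; the exo meta path, 22.9 kcal/mol; the exo ortho path, 24.5 kcal/mol, and the endo ortho path, 24.8 kcal/mol, about the same.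

Now the meta pair alone. The endo meta path is favoured over the exo meta path, of the paths computed, and the barrier in electronic energy above the separated molecules at ωB97M-V/def2-TZVP//B3LYP-D3(BJ)/def2-SVP in the gas phase of the endo meta path lies 1.7 kcal/mol below that of the exo meta path. Across the fork, the barrier in electronic energy above the separated molecules at ωB97M-V/def2-TZVP//B3LYP-D3(BJ)/def2-SVP in the gas phase of the endo meta path lies 3.3 kcal/mol below that of the exo ortho path. Within the endo paths, the barrier in electronic energy above the separated molecules at ωB97M-V/def2-TZVP//B3LYP-D3(BJ)/def2-SVP in the gas phase of the endo ortho path lies 3.6 kcal/mol above that of the endo meta path. The four paths show a range of 3.6 kcal/mol between the lowest and the highest value of the barrier in electronic energy above the separated molecules at ωB97M-V/def2-TZVP//B3LYP-D3(BJ)/def2-SVP in the gas phase in the series.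

The transition states come next. By bond order is meant the Wiberg bond order in the IAO basis, at B3LYP-D3(BJ)/def2-SVP. How far have the forming bonds come? For the meta pairing, C6-C3 stands at 50% of its change in bond order at the transition state of the endo meta path, and C1-O9 stands at 28% of its change in bond order. Put as a comparison, at the transition state of the endo meta path, C6-C3 is further along than C1-O9. On average the two forming bonds stand at 39% of their change in bond order at the transition state of the endo meta path, and the transition state of the endo meta path is early.

The exo form of that pairing has its own figures: C6-C3 stands at 50% of its change in bond order at the transition state of the exo meta path, and C1-O9 stands at 27% of its change in bond order. Put the same way, at the transition state of the exo meta path, C1-O9 is less advanced than C6-C3. On average the two forming bonds stand at 38% of their change in bond order at the transition state of the exo meta path, and the transition state of the exo meta path is early.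

On the ortho side the bonds are C1-C3 and C6-O9. Here C1-C3 stands at 42% of its change in bond order at the transition state of the exo ortho path, and C6-O9 stands at 38% of its change in bond order. On average the two forming bonds stand at 40% of their change in bond order, and the transition state of the exo ortho path is early. The endo form of this pairing comes next: C1-C3 stands at 45% of its change in bond order at the transition state of the endo ortho path, and C6-O9 stands at 40% of its change in bond order. On average the two forming bonds stand at 43% of their change in bond order, and the transition state of the endo ortho path is central.

How evenly do the two new bonds advance on each path? In rising order of the synchronicity at the transition state: the endo meta path, 0.71, and the exo meta path, 0.71, about the same; the endo ortho path, 0.94, and the exo ortho path, 0.94, about the same.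

The method of the geometries has figures of its own. For the meta pairing it comes to a 15.7 kcal/mol barrier in electronic energy above the separated molecules at B3LYP-D3(BJ)/def2-SVP in the gas phase on the endo meta path and a 17.4 kcal/mol barrier in electronic energy above the separated molecules at B3LYP-D3(BJ)/def2-SVP in the gas phase on the exo meta path. For the ortho pairing it comes to a 17.2 kcal/mol barrier in electronic energy above the separated molecules at B3LYP-D3(BJ)/def2-SVP in the gas phase on the exo ortho path and an 18.7 kcal/mol barrier in electronic energy above the separated molecules at B3LYP-D3(BJ)/def2-SVP in the gas phase on the endo ortho path.

What of the products? In rising order of the reaction energy in electronic energy between the separate, relaxed molecules of the two sides at ωB97M-V/def2-TZVP//B3LYP-D3(BJ)/def2-SVP in the gas phase: the exo meta path, -34.6 kcal/mol; the endo meta path, -33.0 kcal/mol; the exo ortho path, -29.9 kcal/mol, and the endo ortho path, -29.6 kcal/mol, about the same.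

Does the reaction energy go along with the barrier here?

Among the four paths, in four of the five pairs that differ in both, the lower barrier in electronic energy above the separated molecules at ωB97M-V/def2-TZVP//B3LYP-D3(BJ)/def2-SVP in the gas phase goes with the lower reaction energy between the separate, relaxed molecules of the two sides, in the other one with the higher.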